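The bonds that have to be made and broken can be read from the two sides of the drawn reaction, `COC(=O)c1cc[c:4]([O:5]/[C:7](C)=[N:8]/C)cc1>>COC(=O)c1cc[c:4]([N:8](C)[C:7](C)=[O:5])cc1`. The step drawn here, read from left to right, is a Chapman rearrangement.

On the left stands an aryl imidate. The atom C4 is a carbon of a benzene ring and carries O5; O5 links that ring to C7, and C7 is joined to N8 by a drawn double bond. On the right stands a tertiary amide: C4 carries N8, N8 is joined to C7 by a drawn single bond, and C7 is joined to O5 by a drawn double bond. The two sides are isomers, with the same atoms in a new order of connection.

Four bonds change in this one step. C4-N8 forms between two atoms that have no direct link on the left. C4-O5 breaks, and the aryl group passes from oxygen to nitrogen. The other two changes lie within the chain of O5, C7 and N8, whose three atoms stay connected through C7 on both sides of the arrow: O5-C7 rises to a double bond, and C7-N8 drops to a single bond.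

The reacting atoms bear few other groups. C7 carries a methyl group on both sides of the arrow, and N8 also carries a methyl group on both sides. In the product, N8 is therefore bonded to three carbons: C4, C7 and the carbon of its methyl group. O5 carries no group of its own in the product, where it is the carbonyl oxygen of the amide. Each of the two ring carbons next to C4 carries a hydrogen, so neither neighbour of C4 bears a substituent. The ring position opposite C4 carries a methyl ester group. None of the bonds of that ester group stands among the four that change, and the group appears in the same form on the left and on the right.

At B3LYP-D3(BJ)/def2-SVP in the gas phase: electronic energies, counted from the minimum at the reactant end of the path; a bond's progress is the share made of its change in Wiberg bond order between the path's two ends. 37.4 kcal/mol up to the saddle point, -18.9 kcal/mol from end to end of the path. The saddle point has C4-N8 at 1.78 Å (bond order 0.54) and C4-O5 at 1.65 Å (bond order 0.63). There the two forming and breaking bonds have come 45% of their way on the mean; in its class, 111 steps computed alike, the median is 46% and eight of ten lie between 45% and 47%: this step lies at the lower edge of that span, within a point of its end. Of these steps the half with a reaction energy of -18.7 kcal/mol or under has its saddle points at a median of 46%, the other half at 46%: within a point of each other: in this class the two halves do not part; this step is of the more downhill half. Beside two other classes computed alike, from the most downhill on, each with its median reaction energy and the median of how far the bonds have come at its saddle points: a 1,3-dipolar cycloaddition of an azimine to an alkyne, 298 steps: -50.3 kcal/mol, 30%; this step's class, 111 steps: -18.7 kcal/mol, 46%; a loss of carbon monoxide from a furan-2,3-dione to an alpha-oxoketene, 294 steps: +19.0 kcal/mol, 68%. In this step's class the bonds have come within one point of the class's median in eight of ten or more of the steps: so much to allow for on a next step of the class.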